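Look at the groups on the reacting atoms in `N[O:6]/[C:2](O)=C\[CH:3]=[CH2:4]>>N[O:6][CH2:4][C@@H:3]1C=[C:2]1O`: C2 carries a hydroxyl group and O6, and O6 carries an amino group. In this step, as in every member of its class, a carbon-carbon bond forms, a carbon-oxygen bond forms, a carbon-oxygen bond breaks and a carbon-carbon double bond becomes a single bond; the members are steps that start from one molecule, all from a public data set and recomputed here. For the class it counts which bonds change and which of them share an atom, nothing else in the molecule; no member has more than 10 non-hydrogen atoms. What is the reactant, then? It is an open chain of four carbons. C4 is a terminal methylene, double-bonded to C3; C3 carries one hydrogen and is singly bonded to an unlabelled carbon; that carbon is double-bonded to C2. Which bonds change, and between which atoms? C2-O6 breaks and C4-O6 forms, and you can see that O6 ends up on the opposite end of the chain. C2-C3 forms across the unlabelled carbon, and C3-C4 drops to a single bond. At the saddle point, C2, C3, C4 and O6 form a ring of four atoms. What is new in the product? You now have a three-membered carbon ring, made up of C2, C3 and the unlabelled carbon. Outside the ring, C2 bears the hydroxyl group alone. C3 bears one hydrogen and C4, and C4 is now a methylene carrying O6 with its amino group. Both barriers count from the minimum at the reactant end of the path, at B3LYP-D3(BJ)/def2-SVP in the gas phase, with geometries and harmonic frequencies of that level; in this class one molecule passes through the saddle point. At absolute zero the vibrations still hold energy, the zero-point energy; its change up to the saddle point corrects the electronic barrier. This step's barrier goes from 97.7 kcal/mol in electronic energy to 94.5 kcal/mol with zero-point energy: by -3.2 kcal/mol. The class is counted over 120 steps: their median correction is -2.5 kcal/mol, and four in five of them fall between -3.4 kcal/mol and -1.7 kcal/mol; the step told here lies inside that range. With only the electronic barrier of a further step in hand: take off 2.5 kcal/mol, keep 0.9 kcal/mol as margin; at least four of five counted steps lay inside. Checked on this step itself: 95.2 kcal/mol from the rule, 94.5 kcal/mol from the calculation, a distance of 0.7 kcal/mol, inside the margin.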